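What sits on the reacting atoms in `C=C/C=C/[c:9]1o[cH:1][cH:3][cH:8]1.c1coc(C[CH:2]=[O:4])n1>>C=C/C=C/[C@@:9]12O[C@@H:1]([CH:3]=[CH:8]1)[O:4][C@H:2]2Cc1ncco1`? In the furan, C9 carries the butadienyl chain and is bonded to the ring oxygen, while C1, the other carbon next to that oxygen, carries a hydrogen. In the second molecule, C2 is the aldehyde carbon: it holds O4, a hydrogen and a methylene group, and that methylene group links it to the oxazole ring. Two bonds form, C9-C2 and C1-O4. C2-O4 drops to a single bond, as do C9-C8 and C3-C1, and C8-C3 rises to a double bond. The step drawn here, read from left to right, is a hetero-Diels-Alder reaction of a diene with a heterodienophile. At the saddle point the reacting atoms form a ring of six atoms, and its shape is endo.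

What has to be known before any number is taken at face value? Where the geometries come from: the saddle point and the minima on both sides were optimised at B3LYP-D3(BJ)/def2-SVP, and each further level is a single point on those geometries. Three questions are open. How high is the barrier at the geometry's own level? What is the reaction energy there? How far do these numbers differ at the other levels?

One convention comes before any energy: unless something else is named, an energy here is an electronic energy at B3LYP-D3(BJ)/def2-SVP in the gas phase and a barrier is counted from the separated molecules. For the step as drawn, the calculation finds a barrier that comes to 22.2 kcal/mol in electronic energy above the separated molecules at B3LYP-D3(BJ)/def2-SVP in the gas phase. What separates the two sides? Here the answer is a reaction energy of 8.8 kcal/mol in electronic energy between the separate, relaxed molecules of the two sides at B3LYP-D3(BJ)/def2-SVP in the gas phase.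

What does a single point at M06-2X/6-31G(d) give? It yields a barrier that comes to 18.9 kcal/mol in electronic energy above the separated molecules at M06-2X/6-31G(d)//B3LYP-D3(BJ)/def2-SVP in the gas phase. For the two sides it yields a reaction energy of 0.1 kcal/mol in electronic energy between the separate, relaxed molecules of the two sides at M06-2X/6-31G(d)//B3LYP-D3(BJ)/def2-SVP in the gas phase. How far does that barrier stand from the reference? With B3LYP-D3(BJ)/def2-SVP as the reference, M06-2X/6-31G(d)//B3LYP-D3(BJ)/def2-SVP gives a barrier, counted from the separated molecules, that is 3.3 kcal/mol lower, in electronic energy in the gas phase.

The next level, M06-2X/def2-TZVP, keeps the name of the functional and changes the basis set. What does the step look like there? On the same geometries the calculation brings a barrier that comes to 22.9 kcal/mol in electronic energy above the separated molecules at M06-2X/def2-TZVP//B3LYP-D3(BJ)/def2-SVP in the gas phase. Beside it stands a reaction energy of 4.8 kcal/mol in electronic energy between the separate, relaxed molecules of the two sides at M06-2X/def2-TZVP//B3LYP-D3(BJ)/def2-SVP in the gas phase. And the distance from the reference? With B3LYP-D3(BJ)/def2-SVP as the reference, M06-2X/def2-TZVP//B3LYP-D3(BJ)/def2-SVP moves the barrier, counted from the separated molecules, by no more than 0.7 kcal/mol, in electronic energy in the gas phase: the two values count as about the same.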